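`C[C:9]1(C)[C:1](=O)[O:8][C@@H:5]1C=O>>C[C:9](C)=[CH:5]C=O.O=[C:1]=[O:8]` and `C[C:9]1(C)[C:1](=O)[O:8][C@@H:5]1c1ccoc1>>C[C:9](C)=[CH:5]c1ccoc1.O=[C:1]=[O:8]`.

One class holds both reactions shown: taken from left to right as drawn, either one is a loss of carbon dioxide from a beta-lactone ([2+2] cycloreversion to an alkene).

The single change between the two structures is the group on C5: a formyl group in the formyl member, and in the 3-furyl member a furan ring joined to C5 through its ring carbon at position three. On the left-hand side of each reaction stands one molecule, a four-membered ring of C1, O8, C5 and C9. C1 is the carbonyl carbon of this ring, C9 bears two methyl groups, and C5 bears a hydrogen and the varied group. On the right-hand side stand two molecules, an alkene and carbon dioxide, and the ring is gone. In both reactions two bonds break, C9-C1 and C5-O8. The C9-C5 bond, single on the left-hand side, is the double bond of the alkene on the right-hand side. The O8-C1 bond, also single on the left-hand side, is a double bond of carbon dioxide on the right-hand side. The varied group stands directly on C5, an atom whose bonds change, on both sides: on a ring carbon on the left-hand side and on an alkene carbon on the right-hand side. Carbon dioxide is the same product in both reactions and holds no part of that group.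

A reaction energy is, for both members, the difference between the separate, relaxed molecules of the two sides, left-hand side subtracted from right-hand side; the reaction energies compared are electronic ones, for the gas phase; the structures of reactants and products were optimised once, at B3LYP-D3(BJ)/def2-SVP, and both levels use them; lower means further towards the negative; at 1.0 kcal/mol or less apart, two reaction energies are too close to call.

For the reaction energy at B3LYP-D3(BJ)/def2-SVP the calculation returns -17.2 kcal/mol for the formyl member and -11.6 kcal/mol for the 3-furyl member: the formyl member is lower in reaction energy by 5.6 kcal/mol.

At B3LYP-D3(BJ)/def2-TZVP the formyl member shows a reaction energy of -21.5 kcal/mol, the 3-furyl member one of -17.0 kcal/mol; the difference comes to 4.5 kcal/mol, and the lower value belongs to the formyl member.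

The 3-furyl member's reaction energy less the formyl member's equals the energy of an exchange on paper, in which the 3-furyl member's reaction runs forwards and the formyl member's backwards.

The step from B3LYP-D3(BJ)/def2-SVP to B3LYP-D3(BJ)/def2-TZVP changes the reaction energy of the formyl member by -4.3 kcal/mol and that of the 3-furyl member by -5.4 kcal/mol; the difference was +5.6 kcal/mol and becomes +4.5 kcal/mol: a change of 1.1 kcal/mol.

From 106 reactions of this class 196 pairs were formed and counted: signs aside, the median is 5.7 kcal/mol for a reaction energy's shift and 0.3 kcal/mol for a difference's change, and 0.6 kcal/mol bounds the change in eight pairs out of ten; of 140 pairs with a lower member at B3LYP-D3(BJ)/def2-SVP, that member is still the lower at B3LYP-D3(BJ)/def2-TZVP in 133, the other one in none, and the call is too close in 7; that count includes this pair.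

Looking ahead to the next pair of this class, take the difference at B3LYP-D3(BJ)/def2-TZVP to be its value at B3LYP-D3(BJ)/def2-SVP: within 0.6 kcal/mol of that value eight times out of ten; in 133 of the 140 ranked pairs the lower member stays the same; for a single reaction energy the median shift is 5.7 kcal/mol, two times the difference's 0.3 kcal/mol or more; agreement between the two settings is counted; the accuracy of either level is a separate matter.

The rule, applied to this pair, misses by 1.1 kcal/mol, outside the 0.6 kcal/mol allowed; the ranking is the same both times: the formyl member lies lower at B3LYP-D3(BJ)/def2-SVP and at B3LYP-D3(BJ)/def2-TZVP.

How often such an estimate holds was counted on some computed cases of the class; for further cases it may hold less often.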